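`CC[c:2]1o[cH:5][cH:7][cH:6]1.COC(OC)[CH:3]=[O:9]`

We begin with six atoms on the board, the ring of reacting atoms at the saddle point: C2, C6, C7, C5, C3 and O9. They belong to this step: `CC[c:2]1o[cH:5][cH:7][cH:6]1.COC(OC)[CH:3]=[O:9]>>CC[C@:2]12O[C@H:5]([CH:7]=[CH:6]1)[C@H:3](C(OC)OC)[O:9]2`. The step drawn here, read from left to right, is a hetero-Diels-Alder reaction of a diene with a heterodienophile.

Let us read the two partners. In the diene `CC[c:2]1[cH:6][cH:7][cH:5]o1`, C2 and C5 are the two carbons bonded to the ring oxygen, and the ethyl group stands on C2. In `COC([CH:3]=[O:9])OC`, C3 is the aldehyde carbon and O9 is its oxygen, and the dimethoxymethyl group stands on C3. Two bonds form: C5-C3 and C2-O9. C7-C6 rises to a double bond. C5-C7 drops to a single bond. C6-C2 drops to a single bond. C3-O9 drops to a single bond. The saddle point is endo.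

We have the saddle point and the minima on both sides as optimised at B3LYP-D3(BJ)/def2-SVP, and every other level we look at today is a single point on those geometries. Two questions stand open on our board. How high is the barrier, and on which side of zero does the reaction energy lie? And how far do these numbers differ from level to level?

The setting, unless another is named: electronic energy, B3LYP-D3(BJ)/def2-SVP, the gas phase, with a barrier measured from the separated molecules. On the optimised saddle point, the calculation finds a 16.0 kcal/mol barrier above the separated molecules, in electronic energy at B3LYP-D3(BJ)/def2-SVP in the gas phase. For the whole step we have a reaction energy that comes to -0.8 kcal/mol between the separate, relaxed molecules of the two sides, in electronic energy at B3LYP-D3(BJ)/def2-SVP in the gas phase.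

Now we keep the name of the functional and change the basis set, leaving every structure on the board untouched. This single point yields a 19.5 kcal/mol barrier above the separated molecules, in electronic energy at B3LYP-D3(BJ)/def2-TZVP//B3LYP-D3(BJ)/def2-SVP in the gas phase. The whole step now comes with a reaction energy that comes to 4.9 kcal/mol between the separate, relaxed molecules of the two sides, in electronic energy at B3LYP-D3(BJ)/def2-TZVP//B3LYP-D3(BJ)/def2-SVP in the gas phase. Set against B3LYP-D3(BJ)/def2-SVP, B3LYP-D3(BJ)/def2-TZVP//B3LYP-D3(BJ)/def2-SVP raises the barrier, counted from the separated molecules, by 3.5 kcal/mol; both barriers are in electronic energy in the gas phase.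

One level remains on our list, and it carries a different functional. Here the saddle point comes with a 14.7 kcal/mol barrier above the separated molecules, in electronic energy at PBE0-D3(BJ)/def2-TZVP//B3LYP-D3(BJ)/def2-SVP in the gas phase. For the whole step we write down a reaction energy that comes to -4.4 kcal/mol between the separate, relaxed molecules of the two sides, in electronic energy at PBE0-D3(BJ)/def2-TZVP//B3LYP-D3(BJ)/def2-SVP in the gas phase. Set against B3LYP-D3(BJ)/def2-SVP, PBE0-D3(BJ)/def2-TZVP//B3LYP-D3(BJ)/def2-SVP lowers the barrier, counted from the separated molecules, by 1.3 kcal/mol; both barriers are in electronic energy in the gas phase.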